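Which bonds change in the step `CO[C:3]1=[CH:2][CH2:6]N(C(C)=O)[CH2:9]1>>CO[c:3]1[cH:2][cH:6]n(C(C)=O)[cH:9]1.[H][H]`, how far have they come at the transition state, and how high is the barrier?

Seeing the structures the forecaster reasoned that H6 and H9 would leave the ring as one molecule in a single concerted event. The step drawn here, read from left to right, is a loss of dihydrogen from a five-membered ring (a 1,4-elimination across the ring). The drawing itself gives the rest of the setting. C6 and C9 are the saturated ring carbons, and both are bonded to the nitrogen, which carries the acetyl group. C2 and C3 share the ring double bond, and the methoxy group stands on C3. Each of C6 and C9 keeps one further hydrogen. The ring stays five-membered on both sides. As drawn, H6-C6 and C9-H9 break and H6-H9 forms. In the product as drawn, C6-C2 and C3-C9 gain double-bond character and C2-C3 drops to a single bond.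

The forecaster reasoned that two strong carbon-hydrogen bonds would have to weaken before the bond between the hydrogens was worth much. It reasoned that the gain from the product ring would be only partly felt at the transition state. The forecaster thought the acetyl group would tie up part of the nitrogen lone pair. It reasoned that the methoxy group would push density into the alkene and give the delocalised transition state some help. The forecaster argued that the drive toward the product and the heteroatoms should pull the barrier down. Both carbon-hydrogen bonds should stretch symmetrically at the transition state, and H6-H9 should by then have closed to a distance a little above that of free dihydrogen. The forecaster concluded that breaking and making would be balanced and that the transition state would be central.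

The search for the saddle point ends at a structure with a single imaginary frequency of 1659i cm-1. Along the path the bonds change in one stage. Of the stretching of the three forming and breaking bonds in the imaginary mode, H6-H9 makes up 55%. Of the stretching of the three forming and breaking bonds in the imaginary mode, H6-C6 makes up 22%, and of the stretching of the three forming and breaking bonds in the imaginary mode, C9-H9 makes up 23%.

Now the geometry, starting from the carbons. The reactant end of the path carries an H6-C6 distance of 1.11 Å at the reactant end of the path and a C9-H9 distance of 1.11 Å. The optimised transition state has a C9-H9 distance of 1.53 Å at the transition state. The forecast of 1.55 Å for C9-H9 is 0.02 Å longer than the calculated value and counts as a hit. H6-C6 at the transition state, 1.52 Å, and C9-H9, 1.53 Å, are about the same. Between the two hydrogens, the same structure shows an H6-H9 distance of 1.08 Å at the transition state. The forecast of 1.05 Å for H6-H9 is 0.03 Å shorter than the calculated value and counts as a hit. The pair ends the path with an H6-H9 distance of 0.76 Å at the product end of the path.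

Charges and bond orders come next, and the charges are IAO charges and the bond orders are of Wiberg's kind, in the IAO basis, at B3LYP-D3(BJ)/def2-SVP. The three bonds named in the drawing show an H6-H9 bond order of 0.42 at the transition state, an H6-C6 bond order of 0.47 and a C9-H9 bond order of 0.46. Inside the ring, the transition state has a C6-C2 bond order of 1.24, a C3-C9 bond order of 1.19 and a C2-C3 bond order of 1.53. The departing atom H6 carries 0.14 e on H6 at the reactant end of the path and -0.02 e on H6 at the transition state. Its partner H9 carries 0.13 e on H9 at the reactant end of the path and 0.00 e on H9 at the transition state.

How far has each bond come? H6-C6 stands at 50% of its change in bond order, and C9-H9 stands at 50% of its change in bond order. At the transition state, C9-H9 and H6-C6 are about equally far along. H6-H9 stands at 42% of its change in bond order at the transition state. The three forming and breaking bonds have made 48% of their change in bond order on average. The blind forecast that the transition state would be central holds: this is a central transition state.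

Now the energies. The level is PBE0-D3(BJ)/def2-TZVP//B3LYP-D3(BJ)/def2-SVP in the gas phase and the energies are given in free energy (harmonic, 1 atm), unless something else is named; a barrier is counted from the reactant at its lowest located minimum. Between the two sides of the step the calculation has a 7.6 kcal/mol reaction energy in free energy (harmonic, 1 atm) between the separate, relaxed molecules of the two sides at PBE0-D3(BJ)/def2-TZVP//B3LYP-D3(BJ)/def2-SVP in the gas phase. What remains is the height of the climb. On the geometries optimised at B3LYP-D3(BJ)/def2-SVP, the saddle point's and those of the minima on both sides, the barrier in free energy (harmonic, 1 atm) above the reactant at its lowest located minimum in the gas phase comes to 55.8 kcal/mol at B3LYP-D3(BJ)/def2-SVP, 55.7 kcal/mol at PBE0-D3(BJ)/def2-SVP, 59.0 kcal/mol at ωB97M-V/def2-TZVP, 60.6 kcal/mol at ωB97X-D/def2-TZVP and 55.8 kcal/mol at PBE0-D3(BJ)/def2-TZVP. The blind forecast of 41.0 kcal/mol for the barrier in free energy (harmonic, 1 atm) above the reactant at its lowest located minimum at PBE0-D3(BJ)/def2-TZVP//B3LYP-D3(BJ)/def2-SVP in the gas phase lies 14.8 kcal/mol under the calculated value.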